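We begin with what sits where in `COC(=O)[C:6]([CH2:7][C@@H:1](F)[CH:2]=[CH2:8])=[CH2:5]>>COC(=O)[C:6](=[CH2:7])[CH2:5][CH2:8]/[CH:2]=[CH:1]/F`. C6 carries the ester group and the methylene end C5. C1 carries the fluorine and the vinyl group that ends in C8, and C7 links C6 to C1.

The step drawn here, read from left to right, is a Cope rearrangement.

In the same step C8-C5 forms and C1-C7 breaks. C7-C6 rises to a double bond and C2-C1 rises to a double bond, while C8-C2 drops to a single bond and C6-C5 drops to a single bond. The reacting atoms form a ring of six atoms, and its shape at the saddle point is a boat.

How high should this climb be? The forecaster reasoned that the ester group on C6 should stabilise the transition state and lower the barrier somewhat. The forecaster judged the fluorine on C1 to be roughly neutral. The forecaster argued that the boat should lie clearly above the chair.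

And the balance of the step? The forecaster reasoned that the ester-conjugated alkene would survive on both sides. The forecaster argued that extra alkyl substitution and fluorine on a trigonal carbon should favour the product, but was mistaken about the alkyl substitution: the product's alkenes carry no more alkyl groups than the reactant's. The forecaster concluded that the step would run downhill.

Let us fix our terms. The setting, unless another is named: electronic energy, ωB97M-V/def2-TZVP//B3LYP-D3(BJ)/def2-SVP, the gas phase, with a barrier measured from the reactant at its lowest located minimum.

The calculation finds a barrier of 47.5 kcal/mol in electronic energy above the reactant at its lowest located minimum at ωB97M-V/def2-TZVP//B3LYP-D3(BJ)/def2-SVP in the gas phase.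

The blind forecast of 38.0 kcal/mol for the barrier in electronic energy above the reactant at its lowest located minimum at ωB97M-V/def2-TZVP//B3LYP-D3(BJ)/def2-SVP in the gas phase came out 9.5 kcal/mol too low.

Now we walk through the kinds of energy, one at a time. Next on the board comes a barrier of 46.2 kcal/mol in electronic energy with zero-point energy above the reactant at its lowest located minimum at ωB97M-V/def2-TZVP//B3LYP-D3(BJ)/def2-SVP in the gas phase.

Beside it we write a barrier of 45.7 kcal/mol in enthalpy above the reactant at its lowest located minimum at ωB97M-V/def2-TZVP//B3LYP-D3(BJ)/def2-SVP in the gas phase.

Going from electronic energy to enthalpy at B3LYP-D3(BJ)/def2-SVP in the gas phase lowers the barrier, counted from the reactant at its lowest located minimum, by 1.8 kcal/mol.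

The free energy brings a barrier of 47.1 kcal/mol in free energy (harmonic, 1 atm) above the reactant at its lowest located minimum at ωB97M-V/def2-TZVP//B3LYP-D3(BJ)/def2-SVP in the gas phase.

Going from electronic energy to free energy (harmonic, 1 atm) at B3LYP-D3(BJ)/def2-SVP in the gas phase moves the barrier, counted from the reactant at its lowest located minimum, by 0.4 kcal/mol: the two values count as about the same.

The low modes come next, and we write a barrier of 46.9 kcal/mol in free energy (low modes after Grimme, 1 atm) above the reactant at its lowest located minimum at ωB97M-V/def2-TZVP//B3LYP-D3(BJ)/def2-SVP in the gas phase.

A standard state is the fixed reference, a pressure for a gas or a concentration for a dissolved species, at which a free energy is quoted.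

With that reference changed, we write a barrier of 47.1 kcal/mol in free energy (harmonic, 1 M) above the reactant at its lowest located minimum at ωB97M-V/def2-TZVP//B3LYP-D3(BJ)/def2-SVP in the gas phase.

The last entry of this column is a barrier of 46.9 kcal/mol in free energy (low modes after Grimme, 1 M) above the reactant at its lowest located minimum at ωB97M-V/def2-TZVP//B3LYP-D3(BJ)/def2-SVP in the gas phase.

So to where the step leads.

The path shows a -1.6 kcal/mol reaction energy in electronic energy between the minima at the two ends of the path at B3LYP-D3(BJ)/def2-SVP in the gas phase.

The path has a -0.3 kcal/mol reaction energy in electronic energy between the minima at the two ends of the path at ωB97M-V/def2-TZVP//B3LYP-D3(BJ)/def2-SVP in the gas phase.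

The step carries a 2.0 kcal/mol reaction energy in electronic energy between the reactant and the product, each at its lowest located minimum at ωB97M-V/def2-TZVP//B3LYP-D3(BJ)/def2-SVP in the gas phase.

The blind forecast of -5.0 kcal/mol for the reaction energy in electronic energy between the reactant and the product, each at its lowest located minimum at ωB97M-V/def2-TZVP//B3LYP-D3(BJ)/def2-SVP in the gas phase came out 7.0 kcal/mol too low.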